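The step `COB(OC)[C:3]1=[CH:9][C@@:10]2(C)[N:2]=[N:7][C@@H:6]1[N:1]=[N:5]2>>COB(OC)[c:3]1[cH:6][n:7][n:2][c:10](C)[cH:9]1.[N:1]#[N:5]` has two bonds to break, C10-N5 and N1-C6, and the other bonds that change are already present in the reactant. As drawn, from left to right, this step is a retro-Diels-Alder loss of dinitrogen from the bicyclic adduct of an azine and an alkyne. The reactant `COB(OC)[C:3]1=[CH:9][C@:10]2(C)[N:5]=[N:1][C@H:6]1[N:7]=[N:2]2` is a bicycle with C6 and C10 as its bridgeheads. Three bridges of two atoms join them: C3 and C9, linked by a carbon-carbon double bond; N7 and N2, linked by a nitrogen-nitrogen double bond; and N1 and N5, linked in the same way. C3 bears the dimethoxyboryl group, C10 a methyl group, and C6 and C9 one hydrogen each. C10-N5 and N1-C6 are the two bonds that tie the bridge of N1 and N5 to the bridgeheads. Once they break, that bridge leaves as dinitrogen `[N:1]#[N:5]`, and N5-N1 is its triple bond. The remaining atoms make up the six-membered ring of the pyridazine `COB(OC)[c:3]1[cH:6][n:7][n:2][c:10](C)[cH:9]1`, in which C6 and C10 each bear one ring nitrogen. C10-N2, C10-C9, C6-N7 and C6-C3, drawn single in the reactant, gain double-bond character in this ring. The geometries come from B3LYP-D3(BJ)/def2-SVP; the barriers, electronic energies in the gas phase, count from the reactant at its lowest located minimum. The barrier of this step: 2.5 kcal/mol at B3LYP-D3(BJ)/def2-SVP; 3.1 kcal/mol at ωB97M-V/def2-TZVP; the move, +0.6 kcal/mol. In its class the 54 steps computed alike have a median move of +0.9 kcal/mol; eight of ten of those steps lie between +0.7 kcal/mol and +1.1 kcal/mol: this step lies under the lower end of that span. For a next step of this class computed alike, add the class's median to its barrier at B3LYP-D3(BJ)/def2-SVP and allow 0.2 kcal/mol either way for the barrier at ωB97M-V/def2-TZVP: in the class itself that held for eight of ten or more of the steps. The bare distance between this step's two barriers is 0.6 kcal/mol; the sum with the median is 3.4 kcal/mol, 0.3 kcal/mol the distance left: outside the allowance. This step belongs to the 54 steps counted.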